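The forecaster could see the drawn structures, the bonds that change, the level and the medium. It could see no number from the calculation: no energy, no length, no charge.

Drawn with its labels, the step is `C[S:7]Cc1ccccc1F.C[CH:6](C)[Cl:9]>>C[S@+:7](Cc1ccccc1F)[CH:6](C)C.[Cl-:9]`. As drawn, from left to right, this step is a bimolecular alkylation of a sulfide by an alkyl halide to a sulfonium salt. Partner A is `C[S:7]Cc1ccccc1F`, which bears S7, and partner B is `C[CH:6](C)[Cl:9]`, which bears C6 and Cl9. In partner A, S7 is bonded to a methyl group and to a methylene carbon, and that carbon carries a benzene ring with fluorine on the neighbouring ring position. In partner B, C6 is bonded to two methyl groups, one hydrogen and Cl9. S7-C6 forms and C6-Cl9 breaks. On the right, S7 carries three carbon groups and a formal positive charge, and chloride stands apart as the anion.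

What would the barrier be? The forecaster pictured S7 attacking C6 from the side opposite Cl9. It reasoned that the two methyl groups on C6 would obstruct that approach and raise the barrier. The forecaster judged that the ring-bearing group would slightly lower the energy of the sulfur lone pair. It assumed that C6-Cl9 would have to stretch substantially for chloride to depart. The forecaster concluded that the barrier above the complex of the two partners would be that of a slow step.

What would the transition state look like? The forecaster argued that the bond being broken would be stronger than the bond being formed. It reasoned that an ion pair made from two neutral molecules would make the step endothermic. The forecaster concluded that the transition state would be late. It expected C6-Cl9 to be stretched well beyond its normal length at that point, and it expected S7-C6 to be still long.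

How long are the two changing bonds in the calculation? The path opens with C6-Cl9 at 1.87 Å at the reactant end of the path. The optimised saddle structure has C6-Cl9 at 2.55 Å at the transition state. The forecast of 2.50 Å for C6-Cl9 was 0.05 Å too short, which counts as a hit.

Now the bond to sulfur. The calculation places S7-C6 at 2.66 Å. The forecast of 2.40 Å for S7-C6 was 0.26 Å too short. The path closes with S7-C6 at 1.86 Å at the product end of the path.

How high is the climb? For the energies from here on, the level is ωB97M-V/def2-TZVP//B3LYP-D3(BJ)/ma-def2-SVP (with p functions on hydrogen) in a conductor-like polarizable continuum model of acetonitrile and the energies are given in electronic energy, unless something else is named; a barrier is counted from the complex of the two partners; the geometries were optimised in that medium too. Which partner pays for reaching the transition state? The electronic distortion energy of partner B at B3LYP-D3(BJ)/ma-def2-SVP (with p functions on hydrogen) in a conductor-like polarizable continuum model of acetonitrile, 23.4 kcal/mol, is larger than that of partner A, 0.4 kcal/mol. The 0.4 kcal/mol of electronic energy to distort partner A, the 23.4 kcal/mol of electronic energy to distort partner B and the electronic interaction energy of -9.6 kcal/mol between them add up to the barrier of 14.2 kcal/mol in electronic energy above the separated molecules at B3LYP-D3(BJ)/ma-def2-SVP (with p functions on hydrogen) in a conductor-like polarizable continuum model of acetonitrile. Between the two ends of the path lies a reaction energy of -2.6 kcal/mol in electronic energy between the minima at the two ends of the path at ωB97M-V/def2-TZVP//B3LYP-D3(BJ)/ma-def2-SVP (with p functions on hydrogen) in a conductor-like polarizable continuum model of acetonitrile. The climb itself comes out as a barrier in electronic energy above the complex of the two partners at ωB97M-V/def2-TZVP//B3LYP-D3(BJ)/ma-def2-SVP (with p functions on hydrogen) in a conductor-like polarizable continuum model of acetonitrile that comes to 26.5 kcal/mol. The blind forecast of 26.0 kcal/mol for the barrier in electronic energy above the complex of the two partners at ωB97M-V/def2-TZVP//B3LYP-D3(BJ)/ma-def2-SVP (with p functions on hydrogen) in a conductor-like polarizable continuum model of acetonitrile was 0.5 kcal/mol too low, which counts as a hit.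

How far has each bond come at the top of the climb? The path has a single stage. For what comes next, charges are IAO charges and bond orders are Wiberg bond orders in the IAO basis, at B3LYP-D3(BJ)/ma-def2-SVP (with p functions on hydrogen). Charge moves between the partners: partner A has given up 0.23 e of charge at the transition state, and partner B has taken up 0.23 e of charge at the transition state. The same structure has an S7-C6 bond order of 0.29 at the transition state and a C6-Cl9 bond order of 0.33. S7-C6 has made 31% of its change in bond order, and C6-Cl9 has made 65% of its change in bond order. The two forming and breaking bonds have made 48% of their change in bond order on average. The blind forecast that the transition state would be late does not hold: this is a central transition state.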